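Student: What happens to the bonds of this ring ketone in this step, atom by atom?

Tutor: Start with the groups on and next to the reacting atoms in the drawing: `CC(C)[C:1]1=[CH:7][CH2:9][C:6](=[O:2])[C@@H:5]1C>>CC(C)/[C:1]([CH:7]=[CH2:9])=[CH:5]\C.[C-:6]#[O+:2]`. As drawn, from left to right, this step is a cheletropic loss of carbon monoxide from a cyclic ketone to a diene. The reactant `CC(C)[C:1]1=[CH:7][CH2:9][C:6](=[O:2])[C@@H:5]1C` is a five-membered ring ketone. The carbonyl carbon C6 carries O2 and has two ring neighbours. One is C9, a methylene carbon. The other is C5, a stereocentre as drawn, which bears a methyl group and one hydrogen. C9 is joined to C7, and C7 is joined by the ring's double bond to C1. C1 bears an isopropyl group and is also bonded to C5. C9-C6 breaks and C5-C6 breaks in the same step. C6 leaves with O2 as carbon monoxide, `[C-]#[O+]`, drawn with a carbon-oxygen triple bond and a formal charge on each atom. The four carbons C9, C7, C1 and C5 make up the open chain of the diene `[CH2:9]=[CH:7]/[C:1](=[CH:5]/C)C(C)C`. In that chain, C9-C7 rises to a double bond, C1-C5 rises to a double bond, and C7-C1 drops to a single bond.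

A barrier is counted from the reactant at its lowest located minimum; every structure stays as optimised in the gas phase; a solvent model changes the energy alone; barriers are told in electronic energy, at B3LYP-D3(BJ)/def2-SVP. The barrier of this step is 53.7 kcal/mol in the gas phase, 54.7 kcal/mol in a conductor-like polarizable continuum model of toluene; that makes a shift of +1.0 kcal/mol. Among the steps counted for the class, 453 in all, the shift of the barrier has +1.1 kcal/mol as its median and +0.6 kcal/mol to +1.4 kcal/mol as the span of eight in ten; this step belongs to those counted and lies within that span. When a further step of the class is taken up, the barrier in the conductor-like model of toluene is estimated as the one in the gas phase plus 1.1 kcal/mol; that estimate has a margin of 0.5 kcal/mol (so far does the span reach from its median); such a margin leaves the continuum model's own error aside. For the step at hand, 53.7 kcal/mol plus 1.1 kcal/mol gives 54.8 kcal/mol; the calculation in the conductor-like model of toluene gives 54.7 kcal/mol; the two lie 0.1 kcal/mol apart, inside the margin; without the 1.1 kcal/mol of the rule the gap is 1.0 kcal/mol.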